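`[CH:7]#[N+:2][S-:3].C[C:8](C)=[CH:6]C=O>>C[C:8]1(C)[CH:7]=[N:2][S:3][C@@H:6]1C=O`

`[CH:7]#[N+:2][S-:3].CC(=O)O[CH:6]=[C:8](C)C>>CC(=O)O[C@H:6]1[S:3][N:2]=[CH:7][C:8]1(C)C`

The two reactions shown share their class: either one, taken from left to right as drawn, is a 1,3-dipolar cycloaddition of a nitrile sulfide to an alkene.

Same in both: the left-hand side pairs the nitrile sulfide with an alkene. The nitrile sulfide has C7 triple-bonded to N2 and N2 bonded to S3, with a formal positive charge on N2 and a formal negative charge on S3. The alkene has a C8-C6 double bond; C8 carries two methyl groups, and C6 carries one hydrogen and one further group. The right-hand side of each reaction is a single molecule, a five-membered ring running C8, C7, N2, S3, C6 and back to C8, with no formal charges. Two bonds are new there: C7-C8 and S3-C6. As drawn, no bond is gone entirely: C7-N2 is triple on the left and double on the right, and C8-C6 is double on the left and single on the right. The one group that changes from member to member is the one on C6. In the formyl member it is a formyl group, bonded to C6 through its carbon. In the acetoxy member it is an acetoxy group, bonded to C6 through an oxygen. In both members it sits directly on an atom whose bonds change: on the alkene carbon C6 on the left, and on the ring carbon C6, bonded to S3 and C8, on the right.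

A difference of 1.0 kcal/mol or less is too close to call; above that, the lower reaction energy is the more negative or less positive one; what is compared throughout is the electronic reaction energy at B3LYP-D3(BJ)/def2-SVP; the same structures, those optimised in the gas phase, are used in both media; for both members the reaction energy is taken between the separate, relaxed molecules of the two sides, right-hand side less left-hand side.

The reaction energies in the gas phase are -39.1 kcal/mol (the formyl member) and -44.0 kcal/mol (the acetoxy member); the acetoxy member's reaction energy is the lower of the two, by 4.9 kcal/mol.

For the reaction energy in a conductor-like polarizable continuum model of toluene the calculation returns -38.0 kcal/mol for the formyl member and -43.0 kcal/mol for the acetoxy member, so that the acetoxy member lies 5.0 kcal/mol lower.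

Subtracting the formyl member's reaction energy from the acetoxy member's gives the energy of a formal exchange: the acetoxy member's reaction forwards, the formyl member's backwards.

The formyl member's reaction energy shifts by +1.1 kcal/mol between the gas phase and the conductor-like model of toluene; the acetoxy member's shifts by +1.0 kcal/mol; that takes the difference from -4.9 kcal/mol to -5.0 kcal/mol: a change of 0.1 kcal/mol.

The count for this class covers 1,131 pairs built from 621 reactions: 0.4 kcal/mol is the median size of a difference's change, 1.4 kcal/mol that of a reaction energy's shift; in eight pairs out of ten the change is 0.8 kcal/mol or less; for the 879 pairs that can be ranked in the gas phase, the ranking in the conductor-like model of toluene is the same in 854, reversed in 1 and too close to call in 24; this pair was itself counted.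

For a pair of the class that was not counted, the difference in the conductor-like model of toluene can be put equal to the one in the gas phase, a rule that is off by 0.8 kcal/mol or less eight times out of ten; the lower member stays the lower in 854 of 879 pairs that can be ranked; single reaction energies are shifted at least twice as much, 1.4 kcal/mol against 0.4 kcal/mol in the median; the counts compare one setting with the other and give no verdict on the continuum model.

This pair: a change of 0.1 kcal/mol in the difference, within the 0.8 kcal/mol that covers eight pairs in ten; in the gas phase as in the conductor-like model of toluene, the lower reaction energy belongs to the acetoxy member.

How often such an estimate holds was counted on some computed cases of the class; for further cases it may hold less often.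

On the same geometries the more reliable ωB97M-V/def2-TZVP gives gas-phase reaction energies of -49.1 kcal/mol for the formyl member and -53.0 kcal/mol for the acetoxy member.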